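How do the two rearrangements drawn below proceed atom by atom, and what does the calculation find for each on the way from the bare saddle point to the final corrected value?

`N[C:4](=O)[CH2:15][C:9]#[N:13]>>N[C:4](=O)[N:13]=[C:9]=[CH2:15]` is the first reaction. Its four named atoms lie in a row in the reactant, cyanoacetamide. C4 is the carbonyl carbon of the primary amide: it bears the amino group, the doubly bonded oxygen and C15. C15 is the methylene carbon, with two hydrogens, placed between C4 and C9. C9 is the carbon of the cyano group and N13 is its nitrogen, the end of the chain.

`C=[CH:10][CH:3]([OH:14])[NH:1][C:11](O)=[O:7]>>C=[CH:10][C:11](O)([OH:7])[NH:1][CH:3]=[O:14]` is the second reaction. Seven of its atoms are named here. N1 is the nitrogen in the middle of the reactant, with one hydrogen, and it links C3 to C11. C3 is a saturated carbon with four different partners: N1, the hydroxyl oxygen O14, the vinyl carbon C10 and a hydrogen. H14 is the hydrogen on O14. C10 is the inner carbon of the vinyl group, doubly bonded to an unlabelled terminal methylene. C11 is the carbon of the carbamic acid group; it bears N1, an unlabelled hydroxyl group and the doubly bonded oxygen O7.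

Back to the cyanoacetamide. C4-N13 forms and C4-C15 breaks. The carbamoyl group thus quits the methylene carbon and arrives at the nitrogen of the cyano group. C15-C9 rises to a double bond. N13-C9 is drawn triple in the reactant and double in the product. The product is a ketenimine: N13, C9 and C15 stand in a cumulated chain with a terminal methylene, and C4 now holds two nitrogens beside its oxygen. At the saddle point the reacting atoms form a ring of four.

In the carbamic acid two bonds form and two break. C11-C10 forms and C3-C10 breaks: the vinyl group passes from one neighbour of N1 to the other. O7-H14 forms and O14-H14 breaks: the hydrogen travels the same way, from the oxygen on C3 to the oxygen on C11. C3-O14 rises to a double bond. C11-O7 drops to a single bond. In the product C3 is the formyl carbon of a formamide, and C11 is a saturated carbon with two hydroxyl groups, the vinyl group and N1. Six of the seven named atoms form a ring at the saddle point, and a bond that changes only in its computed order, not in the drawing, lies outside it.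

Read side by side, the drawings share several features. Each reactant is an open chain, and each product is one too. Each has a carbonyl carbon bonded to nitrogen. In each a carbon-carbon single bond breaks and the group set free is attached again two atoms along the chain. The group that moves is a carbamoyl group in the first reaction and a vinyl group in the second. It arrives at a nitrogen in the first reaction and at a carbon in the second. The atom it passes over is the cyano carbon in the first reaction and the nitrogen with one hydrogen in the second. The carbonyl carbon moves in the first reaction, whereas in the second it receives the newcomer and ends saturated. A triple bond is present at the start of the first reaction alone; hydroxyl groups belong to the second alone. The drawings also let one count bonds to hydrogen in the reactants: two on the amino group and two on the methylene carbon of cyanoacetamide; three on the vinyl group, one on the saturated carbon, one on nitrogen and two on oxygen in the carbamic acid. All bonds to hydrogen of cyanoacetamide are found again in the ketenimine, on the same atoms.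

Read off the lists of bonds, in the second reaction a hydrogen is among the atoms whose bonds form or break, in the first reaction none is; both start from one molecule and end as one.

Each barrier is counted from the minimum at the reactant end of the path; all stand at ωB97M-V/def2-TZVP on geometries from B3LYP-D3(BJ)/def2-SVP in the gas phase. A frequency calculation at B3LYP-D3(BJ)/def2-SVP gives the zero-point and thermal terms; the temperature is 298.15 K. For the first reaction, in kcal/mol: 84.5 in electronic energy, 81.0 with zero-point energy, 81.3 as an enthalpy, 81.6 as a free energy (harmonic, 1 atm), 81.2 as a free energy (low modes after Grimme, 1 M). The second reaction's barrier in kcal/mol: electronic energy 82.9; with zero-point energy 79.7; enthalpy 79.1; free energy (harmonic, 1 atm) 81.1; free energy (low modes after Grimme, 1 M) 80.7. A move of the standard state from 1 atm to 1 M changes neither free-energy barrier: one species goes in and one saddle point comes out in each reaction. What is left of the last step once the standard state is set aside, -0.4 in the first reaction and -0.4 kcal/mol in the second, is the low modes' treatment after Grimme.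

For the carbamoyl group's walk from carbon to nitrogen, -3.5 kcal/mol is the first reaction's zero-point step; the 2,894 reactions from one molecule with no hydrogen among the atoms whose bonds form or break, whose changing bonds close a ring of four, have a median of -1.9, with the first tenth at -3.3 and the last at -0.8 kcal/mol: it lies below the first. Beside it, for the vinyl migration with its travelling H14, -3.2 kcal/mol is the second reaction's zero-point step; the 445 reactions from one molecule, where a hydrogen goes from oxygen to oxygen, have a median of -3.3, with the first tenth at -4.4 and the last at -1.8 kcal/mol: it lies between the two tenths. With the cyanoacetamide and the carbamic acid side by side, zero-point energy shifts the first reaction's barrier by -3.5 and the second's by -3.2 kcal/mol: the two steps are about the same. Bonds to hydrogen are what the drawings let one count next, and the first reaction has four modes above 2,500 cm-1 in the reactant and four at the saddle point; the second has seven and six; in both the first count equals the number of bonds to hydrogen atoms. O14-H14 breaks and O7-H14 forms in the second reaction, and the modes above 2,500 cm-1 move the first reaction's barrier by +0.3 and the second's by -5.7 kcal/mol: the second reaction's part is the lower by 6.0 kcal/mol; all other modes together move the first's by -3.8 and the second's by +2.5 kcal/mol. Looking beyond the two drawings, in 79 of 100 pairs of this kind the zero-point step is the lower where a hydrogen is among the atoms whose bonds form or break; in this pair the two steps are about the same. Finally, for the carbamoyl migration against the vinyl migration, in electronic energy the first reaction's barrier is the higher by 1.6 kcal/mol; in free energy (low modes after Grimme, 1 M) the two lie within 1.0 kcal/mol of each other: the gap has closed to within that mark.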